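One position varies here, and I start there: the group on the carbonyl carbon of the ketone. Five groups are tried at it: tert-butyl, cyclopropyl, isopropyl, 2-furyl and vinyl. Everything else stays the same. I take the tert-butyl member as drawn: `[CH:1]#[N+:9][S-:8].CC(C)(C)C(=O)[CH:4]=[CH2:7]>>CC(C)(C)C(=O)[C@H:4]1[S:8][N:9]=[CH:1][CH2:7]1`.

The partner common to all five is `[CH:1]#[N+:9][S-:8]`. I read it as a chain of three atoms, C1, N9 and S8, with a positive charge on N9 and a negative charge on S8. C1 carries one hydrogen and is triple-bonded to N9. The ketone here is `[CH2:7]=[CH:4]C(=O)C(C)(C)C`. It has a double bond between C4 and C7, and the carbonyl carbon stands on C4.

Now the bonds, which are the same in every member. C1-C7 forms. S8-C4 forms. C7-C4 drops to a single bond. C1-N9 is triple in the reactant and double in the product. The product as drawn holds a five-membered ring. Going round it, I meet C4, S8, N9, C1 and C7.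

Where is the varied group? It is bonded to the carbonyl carbon, and that carbon is bonded to C4. So the group stays outside the new ring, one atom removed from C4.

Next I sort the groups by the atom that attaches them. In tert-butyl, that atom is a saturated carbon carrying three methyl groups. In isopropyl, it is a saturated carbon carrying two methyl groups and a hydrogen. In cyclopropyl, it is a saturated carbon in a three-membered ring. The 2-furyl ketone, `C=CC(=O)c1ccco1`, and the vinyl ketone, `C=CC(=O)C=C`, form the second group. There the attaching atom has a double bond of its own.

I have three questions. How high is the barrier for each group? Does the reaction energy change from member to member? How far have the two new bonds come at the saddle point?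

I fix the convention now: energies are given in electronic energy at ωB97M-V/def2-TZVP//B3LYP-D3(BJ)/def2-SVP in the gas phase, unless something else is named, and a barrier is counted from the separated molecules. On to the climb. In the calculation, in rising order of the barrier in electronic energy above the separated molecules at ωB97M-V/def2-TZVP//B3LYP-D3(BJ)/def2-SVP in the gas phase: the isopropyl member, 3.4 kcal/mol, and the cyclopropyl member, 3.6 kcal/mol, and the vinyl member, 3.6 kcal/mol, and the 2-furyl member, 3.8 kcal/mol, and the tert-butyl member, 4.0 kcal/mol, about the same. I note a range of 0.6 kcal/mol between the lowest and the highest value of the barrier in electronic energy above the separated molecules at ωB97M-V/def2-TZVP//B3LYP-D3(BJ)/def2-SVP in the gas phase in the series. Beside it I put a range of 0.8 kcal/mol between the lowest and the highest value of the barrier in electronic energy above the separated molecules at B3LYP-D3(BJ)/def2-SVP in the gas phase in the series. One value of that second kind is a -1.7 kcal/mol barrier in electronic energy above the separated molecules at B3LYP-D3(BJ)/def2-SVP in the gas phase for the isopropyl member.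

Now one other quantity, the reaction energy. As computed, in rising order of the reaction energy in electronic energy between the separate, relaxed molecules of the two sides at ωB97M-V/def2-TZVP//B3LYP-D3(BJ)/def2-SVP in the gas phase: the 2-furyl member, -54.6 kcal/mol, and the cyclopropyl member, -54.6 kcal/mol, and the isopropyl member, -54.6 kcal/mol, and the vinyl member, -54.3 kcal/mol, and the tert-butyl member, -54.1 kcal/mol, about the same.

Then the place of the saddle point on the path. The transition state is early in all five members.

What do the two new bonds look like there? I begin with the tert-butyl ketone, which has C1-C7 at 2.25 Å and S8-C4 at 2.93 Å at the transition state of the tert-butyl member. From the second group of members I take the furan ring, with C1-C7 at 2.25 Å and S8-C4 at 2.91 Å at the transition state of the 2-furyl member.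

Lengths are one measure, and bond orders are another. For those, the bond orders are of Wiberg's kind, in the IAO basis, at B3LYP-D3(BJ)/def2-SVP. C1-C7 has made 26% of its change in bond order at the transition state of the tert-butyl member, and S8-C4 has made 18% of its change in bond order.

How far have the same two bonds come with the vinyl group in place? C1-C7 has made 26% of its change in bond order at the transition state of the vinyl member, and S8-C4 has made 17% of its change in bond order.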